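Start with what sits around the atoms that will react. In the six-membered ring of `[cH:3]1[cH:7][n:10][n:2][cH:5][n:4]1`, C5 stands between two nitrogens, N2 and N4, and carries one hydrogen. C7 carries one hydrogen too, and its ring neighbours are N10 and C3. On the other partner, `C=CC(=O)[CH:11]=[CH2:6]`, C11 is the vinyl carbon bonded directly to the carbonyl carbon, and C6 is the methylene end of that same vinyl group. A second vinyl group sits on the other side of the carbonyl and stays as drawn.

The step as drawn is `[cH:3]1[cH:7][n:10][n:2][cH:5][n:4]1.C=CC(=O)[CH:11]=[CH2:6]>>C=CC(=O)[C@H:11]1[C@@H:5]2[N:2]=[N:10][C@@H:7]([CH:3]=[N:4]2)[CH2:6]1`.

The step drawn here, read from left to right, is a Diels-Alder reaction of an azine with an alkene.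

Two bonds form, C7-C6 and C5-C11. C5 and C7 end up as bridgeheads, joined by three bridges of two atoms each: N2 and N10, N4 and C3, C11 and C6. To get there, N10-N2 rises to a double bond and C3-N4 rises to a double bond. C6-C11 drops to a single bond, and so do the four ring bonds C7-N10, N2-C5, C3-C7 and C5-N4.

From these structures the forecaster pictured the ring as the electron-poor diene, reacting through C5 and C7. The forecaster reasoned that the carbonyl would leave the alkene electron-poor as well. It expected a weak interaction between the frontier orbitals of the two partners. The barrier should then stand distinctly above that of an electron-rich alkene. The forecaster mistook C6 for the nucleophilic end of the alkene, though as the β carbon of an enone it is the electrophilic end, and argued that C7 would be the better matched ring carbon. C7-C6 should therefore form ahead of C5-C11. On the same mistaken premise, the forecaster thought C5-C11 would lag as a bond between two electron-deficient centres. The forecaster expected a central transition state, since the addition should be exothermic but not strongly so. It expected a single transition state and a path in one stage.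

Now to the calculation, followed along the path from the reactant end. The level is B3LYP-D3(BJ)/def2-SVP in the gas phase and the energies are given in electronic energy, unless something else is named; a barrier is counted from the complex of the two partners. The bond orders are of Wiberg's kind, in the IAO basis.

The atoms to watch are the two carbon pairs that must join. At 3% of the stretch of the path in which the bonds change the electronic energy at B3LYP-D3(BJ)/def2-SVP in the gas phase is 7.2 kcal/mol above the complex of the two partners, with C7-C6 at 2.59 Å (bond order 0.07), C5-C11 at 2.69 Å (0.05).

Next comes the top of the climb. How high is it? The calculation finds a barrier of 19.7 kcal/mol in electronic energy above the complex of the two partners at B3LYP-D3(BJ)/def2-SVP in the gas phase. Right beside it stands a barrier of 21.8 kcal/mol in electronic energy above the complex of the two partners at ωB97M-V/def2-TZVP//B3LYP-D3(BJ)/def2-SVP in the gas phase.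

The blind forecast of 27.0 kcal/mol for the barrier in electronic energy above the complex of the two partners at B3LYP-D3(BJ)/def2-SVP in the gas phase lies 7.3 kcal/mol over the calculated value.

Where along the path does that top sit? The transition state lies at 52% of the stretch of the path in which the bonds change. The blind forecast that the transition state would be central holds: judged by how far the bond changes have come, the transition state is central.

Do the two new carbon-carbon bonds change together or one after the other? Take each bond in turn. C7-C6 reaches half of its change at 53% of the stretch of the path in which the bonds change, and C5-C11 reaches half of its change at 63% of that stretch.

Now the sequence of the two bonds. The blind forecast that C7-C6 would change before C5-C11 along the path has the numbers leaning in its favour: they put C7-C6 ahead, though not by enough on every measure for a firm call.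

On the form of the path as a whole, the forecast that the path would run in one stage holds: along the path the bonds change in one stage.

The same two carbon pairs are worth a second look on the far side of the top. At 73% of the stretch of the path in which the bonds change the electronic energy at B3LYP-D3(BJ)/def2-SVP in the gas phase is 13.2 kcal/mol above the complex of the two partners, with C7-C6 at 1.78 Å (bond order 0.75), C5-C11 at 2.05 Å (0.57).

At 73% of that stretch the path is not yet at its end: the energy there lies 21.8 kcal/mol above the minimum at the product end of the path.

The calculation gives a reaction energy of -8.6 kcal/mol in electronic energy between the minima at the two ends of the path at B3LYP-D3(BJ)/def2-SVP in the gas phase. For steps of this kind the more reliable ωB97M-V/def2-TZVP puts the reaction energy about 6 kcal/mol lower than B3LYP-D3(BJ)/def2-SVP does, which would make it about -15 kcal/mol for this step.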